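Bonds to make in `O=c1o[cH:8][cH:2][cH:5][cH:7]1.COC(=O)[C:4](F)=[CH2:3]>>COC(=O)[C@@:4]1(F)[C@H:7]2C(=O)O[C@H:8]([CH:2]=[CH:5]2)[CH2:3]1`: C7-C4 and C8-C3, both new carbon-carbon bonds. As drawn, from left to right, this step is a Diels-Alder reaction of a 2-pyrone with an alkene. Reading the drawing: C7 is the ring carbon beside the ring carbonyl, C8 is the ring carbon beside the ring oxygen, C4 carries the fluorine and the ester group, and C3 is the methylene end of the alkene. C4-C3 drops to a single bond. C7-C5 and C2-C8 drop to single bonds, and C5-C2 rises to a double bond. The product holds a new all-carbon ring of six atoms, and the carbonyl carbon and ring oxygen of the old ring now form a bridge across it. In the saddle point studied here, a carbonyl group is turned s-trans to the reacting double bond with which it is conjugated.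

What is open: how high is that saddle point, and how does its quoted height change with the kind of energy? The saddle point stays the same throughout these notes, and only the bookkeeping changes. One convention to keep in mind: here the level is ωB97M-V/def2-TZVP//B3LYP-D3(BJ)/def2-SVP in the gas phase, energies are told in electronic energy and a barrier is measured from the separated molecules, save where something else is named.

Start with the bare electronic energy, where the calculation gives a barrier that comes to 18.8 kcal/mol above the separated molecules, in electronic energy at ωB97M-V/def2-TZVP//B3LYP-D3(BJ)/def2-SVP in the gas phase. What does zero-point energy do to that number? With it included, the computed value is a barrier that comes to 20.0 kcal/mol above the separated molecules, in electronic energy with zero-point energy at ωB97M-V/def2-TZVP//B3LYP-D3(BJ)/def2-SVP in the gas phase. And enthalpy? Here the calculation arrives at a barrier that comes to 19.4 kcal/mol above the separated molecules, in enthalpy at ωB97M-V/def2-TZVP//B3LYP-D3(BJ)/def2-SVP in the gas phase. Seen as a shift, the barrier, counted from the separated molecules, moves by 0.6 kcal/mol when enthalpy takes the place of electronic energy at B3LYP-D3(BJ)/def2-SVP in the gas phase: the two values count as about the same.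

Free energy is the next kind to check, and the harmonic version comes out as a barrier that comes to 33.9 kcal/mol above the separated molecules, in free energy (harmonic, 1 atm) at ωB97M-V/def2-TZVP//B3LYP-D3(BJ)/def2-SVP in the gas phase. As a shift, the barrier, counted from the separated molecules, rises by 15.1 kcal/mol when free energy (harmonic, 1 atm) takes the place of electronic energy at B3LYP-D3(BJ)/def2-SVP in the gas phase. How does the treatment of the low modes enter? Handling them after Grimme yields a barrier that comes to 34.2 kcal/mol above the separated molecules, in free energy (low modes after Grimme, 1 atm) at ωB97M-V/def2-TZVP//B3LYP-D3(BJ)/def2-SVP in the gas phase.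

That leaves the reference state. The standard state of a free energy of dissolved molecules is the fixed reference concentration, a set amount of each species per litre, at which the value is quoted. On that footing the harmonic treatment yields a barrier that comes to 32.0 kcal/mol above the separated molecules, in free energy (harmonic, 1 M) at ωB97M-V/def2-TZVP//B3LYP-D3(BJ)/def2-SVP in the gas phase. Next to it stands the Grimme version, a barrier that comes to 32.3 kcal/mol above the separated molecules, in free energy (low modes after Grimme, 1 M) at ωB97M-V/def2-TZVP//B3LYP-D3(BJ)/def2-SVP in the gas phase. Measured against the electronic number, the barrier, counted from the separated molecules, rises by 13.2 kcal/mol when free energy (harmonic, 1 M) takes the place of electronic energy at B3LYP-D3(BJ)/def2-SVP in the gas phase.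

Where does the step lead once both new bonds stand?

The step shows a -15.6 kcal/mol reaction energy between the minima at the two ends of the path, in electronic energy at B3LYP-D3(BJ)/def2-SVP in the gas phase.

The step has a -23.4 kcal/mol reaction energy between the minima at the two ends of the path, in electronic energy at ωB97M-V/def2-TZVP//B3LYP-D3(BJ)/def2-SVP in the gas phase.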